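`COCc1ccc([C:9]2=[CH:10][C:4](=[O:2])[C:3](=[O:8])[O:6]2)cc1`

Notes to self, ring first. The five-membered ring runs C9, C10, C4, C3, O6. C9 carries the aryl ring with its para methoxymethyl group, and C10 carries one hydrogen. C4 bears the carbonyl oxygen O2, C3 bears the carbonyl oxygen O8, and C3 sits between C4 and O6. The step as drawn: `COCc1ccc([C:9]2=[CH:10][C:4](=[O:2])[C:3](=[O:8])[O:6]2)cc1>>COCc1ccc([C:9]([CH:10]=[C:4]=[O:2])=[O:6])cc1.[C-:3]#[O+:8]`. As drawn, from left to right, this step is a loss of carbon monoxide from a furan-2,3-dione to an alpha-oxoketene. Two bonds break, O6-C3 and C3-C4, and both sit on C3. C3 and O8 leave as carbon monoxide. In the open chain, C10-C9 drops to a single bond, O6-C9 rises to a double bond and C4-C10 rises to a double bond.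

The forecaster reasoned that the new triple bond of carbon monoxide would substantially repay the cost of cleaving two sigma bonds. It also expected conjugation with the aryl ketone to stabilise the ketene. The forecaster argued that two bonds were being traded for one new pi bond plus that gain. It assumed that electronic energy would carry no entropy credit. The forecaster concluded that the step would be uphill. The forecaster judged that this loss would run on ordinary heating.

Convention for everything below: unless something else is named, an energy here is an electronic energy at ωB97M-V/def2-TZVP on geometries from B3LYP-D3(BJ)/def2-SVP in the gas phase, and a barrier is counted from the reactant at its lowest located minimum. The saddle point stands at a barrier of 28.4 kcal/mol in electronic energy above the reactant at its lowest located minimum at ωB97M-V/def2-TZVP//B3LYP-D3(BJ)/def2-SVP in the gas phase. The blind forecast of 32.0 kcal/mol for the barrier in electronic energy above the reactant at its lowest located minimum at ωB97M-V/def2-TZVP//B3LYP-D3(BJ)/def2-SVP in the gas phase came out 3.6 kcal/mol too high.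

Now the kinds of energy, one at a time. With the zero-point term included, the calculation has a barrier of 25.6 kcal/mol in electronic energy with zero-point energy above the reactant at its lowest located minimum at ωB97M-V/def2-TZVP//B3LYP-D3(BJ)/def2-SVP in the gas phase. The enthalpy version is a barrier of 26.3 kcal/mol in enthalpy above the reactant at its lowest located minimum at ωB97M-V/def2-TZVP//B3LYP-D3(BJ)/def2-SVP in the gas phase. The free energy of activation is the free-energy difference between the saddle point and the reactant minimum, the quantity that enters the rate. The harmonic treatment gives a barrier of 23.9 kcal/mol in free energy (harmonic, 1 atm) above the reactant at its lowest located minimum at ωB97M-V/def2-TZVP//B3LYP-D3(BJ)/def2-SVP in the gas phase. At the other standard state, the figure is a barrier of 23.9 kcal/mol in free energy (harmonic, 1 M) above the reactant at its lowest located minimum at ωB97M-V/def2-TZVP//B3LYP-D3(BJ)/def2-SVP in the gas phase. Treating the low modes after Grimme gives a barrier of 24.5 kcal/mol in free energy (low modes after Grimme, 1 atm) above the reactant at its lowest located minimum at ωB97M-V/def2-TZVP//B3LYP-D3(BJ)/def2-SVP in the gas phase. That treatment at the other standard state gives a barrier of 24.5 kcal/mol in free energy (low modes after Grimme, 1 M) above the reactant at its lowest located minimum at ωB97M-V/def2-TZVP//B3LYP-D3(BJ)/def2-SVP in the gas phase.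

On to the levels of theory. On the geometries optimised at B3LYP-D3(BJ)/def2-SVP, the saddle point's and those of the minima on both sides, the barrier in electronic energy above the reactant at its lowest located minimum in the gas phase comes to 28.7 kcal/mol at B3LYP-D3(BJ)/def2-SVP, 27.7 kcal/mol at B3LYP-D3(BJ)/6-31G(d), 29.6 kcal/mol at ωB97X-D/6-311+G(d,p) and 28.4 kcal/mol at ωB97M-V/def2-TZVP. In electronic energy in the gas phase, the change from B3LYP-D3(BJ)/def2-SVP to B3LYP-D3(BJ)/6-31G(d)//B3LYP-D3(BJ)/def2-SVP moves the barrier, counted from the reactant at its lowest located minimum, by 1.0 kcal/mol, which counts as about the same. Likewise, in electronic energy in the gas phase, the change from B3LYP-D3(BJ)/def2-SVP to ωB97X-D/6-311+G(d,p)//B3LYP-D3(BJ)/def2-SVP moves the barrier, counted from the reactant at its lowest located minimum, by 0.9 kcal/mol, which counts as about the same.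

Last, where the step leads. The path ends at a 12.6 kcal/mol reaction energy in electronic energy between the minima at the two ends of the path at ωB97M-V/def2-TZVP//B3LYP-D3(BJ)/def2-SVP in the gas phase. The geometry's own level gives a 19.5 kcal/mol reaction energy in electronic energy between the minima at the two ends of the path at B3LYP-D3(BJ)/def2-SVP in the gas phase. The separated products give a 14.6 kcal/mol reaction energy in electronic energy between the separate, relaxed molecules of the two sides at ωB97M-V/def2-TZVP//B3LYP-D3(BJ)/def2-SVP in the gas phase. The blind forecast of 9.0 kcal/mol for the reaction energy in electronic energy between the separate, relaxed molecules of the two sides at ωB97M-V/def2-TZVP//B3LYP-D3(BJ)/def2-SVP in the gas phase came out 5.6 kcal/mol too low.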